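`CCC[C:3]1=[CH:7][CH:4]=[CH:5][C@@H:1]1[B:6](C)C`

A dimethylboryl group sits on C1 of a five-membered carbon ring, and a propyl chain sits on C3, the ring neighbour of C1: you can read both off the reaction as drawn, `CCC[C:3]1=[CH:7][CH:4]=[CH:5][C@@H:1]1[B:6](C)C>>CCC[C@@:3]1([B:6](C)C)[CH:7]=[CH:4][CH:5]=[CH:1]1`. The step drawn here, read from left to right, is a [1,5]-sigmatropic shift of a boryl group around a cyclopentadiene ring.

What else does C1 carry? It has one hydrogen and its two ring bonds, to C3 and to C5, so C1 is the one saturated ring carbon of the reactant, `CCC[C:3]1=[CH:7][CH:4]=[CH:5][C@@H:1]1[B:6](C)C`. What about C3? It carries the propyl chain and no hydrogen, and it stands in the double bond C3-C7. Walk on round the ring from there and you reach C4, then C5, then C1 again. C7, C4 and C5 each carry one hydrogen. C7-C4 is a single bond and C4-C5 is the other double bond, so the two double bonds of the ring are joined through C7-C4. The boron, B6, carries two methyl groups and the bond to C1, and no atom in either structure has a formal charge.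

Which bonds change? B6-C1 breaks and B6-C3 forms, so the same boron atom changes its ring carbon from C1 to C3. The methyl groups stay on B6, and the propyl chain stays on C3. Around the ring, C3-C7 drops to a single bond, C4-C5 drops to a single bond, C1-C5 rises to a double bond and C7-C4 rises to a double bond.

What is new in the product, `CCC[C:3]1([B:6](C)C)[CH:7]=[CH:4][CH:5]=[CH:1]1`? C3 now bears both the propyl chain and the dimethylboryl group and is the saturated ring carbon, while C1 bears its hydrogen alone and stands in a double bond.

Both barriers are electronic energies in the gas phase, counted from the reactant at its lowest located minimum, on geometries from B3LYP-D3(BJ)/def2-SVP. From B3LYP-D3(BJ)/def2-SVP to B3LYP-D3(BJ)/def2-TZVP this step's barrier goes from 7.4 kcal/mol to 8.4 kcal/mol: by +1.0 kcal/mol. Among the 38 steps of its class computed alike the median move is +0.7 kcal/mol; between +0.3 kcal/mol and +0.9 kcal/mol lie eight of ten: this step lies over the upper end of that span. In eight of ten or more of these steps the class's median, added to the barrier at B3LYP-D3(BJ)/def2-SVP, gave the barrier at B3LYP-D3(BJ)/def2-TZVP to within 0.4 kcal/mol: on a next step of the class computed alike allow for that much. On this step itself 7.4 kcal/mol with the median added gives 8.1 kcal/mol, 0.3 kcal/mol from the 8.4 kcal/mol at B3LYP-D3(BJ)/def2-TZVP: within that allowance; that allowance is the span's longer side: a step can lie beyond the nearer end of the span and within the allowance; without the median added the miss is 1.0 kcal/mol; this step is one of the 38 steps counted.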